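Question: which bonds have to be made and broken, named by their atom labels, in `C[C:4]#[N+:9][C-:7](Cl)[CH:1]=[CH2:8]>>C[C:4]1=[N:9][C:7](Cl)=[CH:1][CH2:8]1`, and how far, and which way, is the barrier of this step corrected?

The step drawn here, read from left to right, is a 1,5-electrocyclisation of a C-vinyl nitrile ylide.

C4-C8 is the one bond that has to be made, and no bond has to be broken. The reactant is an open chain that runs C8, C1, C7, N9, C4, and C4 and C8 are the two ends of that run. C8 is a methylene end with two hydrogens, joined by a double bond to C1, which bears one hydrogen. C1 is joined by a single bond to C7. C7 bears the chlorine and the formal negative charge of the drawing, and its other neighbour is N9. N9 bears the formal positive charge and is joined by a triple bond to C4. C4 bears a methyl group, and that group stands outside the run of reacting atoms. The molecule as a whole is neutral, with its two formal charges on neighbouring atoms. Between C4 and C8 the drawing of the reactant shows no bond. In the step C4-C8 forms, C1-C8 drops to a single bond, and C7-C1 rises to a double bond. No hydrogen moves and no atom leaves: C8 keeps two hydrogens, C1 keeps one. The product is a ring of five atoms closed by the new bond, with C8 as its methylene between C4 and C1, a double bond from C4 to N9 in place of the triple bond, the chlorine on C7, and no formal charge on any atom.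

B3LYP-D3(BJ)/def2-SVP for energies, geometries and harmonic frequencies alike, an ideal gas at 298.15 K and 1 atm; in this class one molecule passes through the saddle point, and barriers count from the reactant at its lowest located minimum. The Gibbs free energy of activation is the electronic barrier plus the changes in zero-point energy and thermal enthalpy, plus the entropy term, which is minus the temperature times the change in entropy. In electronic energy 13.5 kcal/mol, in free energy 14.3 kcal/mol: this reaction's correction comes to +0.8 kcal/mol. One molecule keeps its translation and nearly all its rotation: the entropy term alone comes to +1.9 kcal/mol. 66 reactions counted for the class: a median correction of +0.7 kcal/mol, four in five between -0.2 kcal/mol and +1.0 kcal/mol; here it lies inside that range. For a further reaction of the class: its electronic barrier plus 0.7 kcal/mol, margin 0.9 kcal/mol: enough in at least four of five counted reactions. Here: 13.5 kcal/mol plus 0.7 kcal/mol makes 14.2 kcal/mol, against 14.3 kcal/mol computed: 0.1 kcal/mol apart, inside the margin.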